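Question: how do the barriers of two fragmentations, each starting from one molecule, read in five kinds of energy from the electronic energy to the free energy, and what do the two show side by side?

The first reaction is `C1C[C:7]1([CH:6]=[O:9])[CH:1]=[O:3]>>[O+:9]#[C-:6].C1C[C:7]1=[CH:1][OH:3]` and the second reaction is `O=[C:10]1[NH:11][CH2:4][C@@H:13]1O>>O=[C:10]=[NH:11].O[CH:13]=[CH2:4]`.

What goes into the first reaction is `C1C[C:7]1([CH:6]=[O:9])[CH:1]=[O:3]`, a cyclopropane that bears two aldehyde groups on one and the same ring carbon, C7. The two aldehyde groups are alike in the drawing, yet the labels give them different parts. One of them, the carbon C6 with its hydrogen H6 and its oxygen O9, leaves the molecule. The other, the carbon C1 with its oxygen O3, stays on C7 and takes up the hydrogen. Two bonds break: C6-H6 breaks, and C7-C6 breaks. One bond forms: O3-H6 forms. Along with these, O3-C1 drops to a single bond and C1-C7 rises to a double bond, and the aldehyde on C1 ends as an enol. The double bond of this enol stands outside the three-membered ring, at one of its carbons, and the ring itself is kept. C6-O9 is drawn double in the aldehyde and triple in the small product. At the end stand carbon monoxide, `[O+:9]#[C-:6]`, and the enol `C1C[C:7]1=[CH:1][OH:3]`; the hydroxyl group and the carbon-carbon double bond of the enol are new. At the transition state five of the six named atoms, H6, C6, C7, C1 and O3, form a ring, and the bond C6-O9 lies outside it. Next come the barriers.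

Each barrier is counted from the minimum at the reactant end of the path; all stand at ωB97M-V/def2-TZVP on geometries from B3LYP-D3(BJ)/def2-SVP in the gas phase. Temperature 298.15 K; zero-point and thermal terms from the frequencies at B3LYP-D3(BJ)/def2-SVP. From electronic energy to free energy, the first reaction's barrier in kcal/mol reads 55.7, 51.9 (zero-point energy added), 51.9 (enthalpy), 52.0 (free energy, harmonic, 1 atm), 52.0 (free energy, low modes after Grimme, 1 M).

What goes into the second reaction is `O=[C:10]1[NH:11][CH2:4][C@@H:13]1O`. It is a lactam with a four-membered ring and a hydroxyl group on the carbon next to the carbonyl group. The ring runs from the carbonyl carbon C10 to the nitrogen N11, on to the methylene carbon C4, then to C13, which bears the hydroxyl group, and back to C10. Two opposite ring bonds are cut: C13-C10 breaks, and C4-N11 breaks. The two ring bonds that remain each go up in order: C13-C4 rises to a double bond, and N11-C10 rises to a double bond. No bond forms between atoms that were unbonded at the start, and no hydrogen changes its place. The ring ends as two fragments: isocyanic acid, `O=[C:10]=[NH:11]`, which holds C10 and N11, and vinyl alcohol, `O[CH:13]=[CH2:4]`, which holds C13 and C4. The stereocentre drawn at C13 is gone in the product, where C13 is a carbon of a double bond. At the transition state the reacting atoms form a ring of four atoms. Next comes the barrier of the second reaction.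

The barrier of the second reaction, kind by kind, in kcal/mol: 52.4 (electronic energy), 49.8 (with zero-point energy), 49.8 (enthalpy), 49.7 (free energy, harmonic, 1 atm), 49.9 (free energy, low modes after Grimme, 1 M).

Read off the drawings, the two have several things in common. Each starts from one molecule with a small ring and a carbonyl group, each ends in two molecules, and in each one of the two products is an enol, a hydroxyl group on a carbon of a new carbon-carbon double bond. The other product is in each case a small molecule with a multiple bond between carbon and oxygen. They part in other respects. The three-membered ring of the first reaction is still there at the end, while the four-membered ring of the second reaction is the very thing that is opened. The hydroxyl group of the first reaction's enol is made in the reaction; that of the second reaction's enol is present from the start. Nitrogen occurs in the second reaction alone. The count of bonds that break is two in each, and a bond that forms is found in the first reaction alone. On the points that this comparison looks at, one or more of the bonds that form or break in the first reaction end at a hydrogen atom, in the second reaction none does; both start from one molecule and end as more than one.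

What does the zero-point energy do to each barrier? In the calculation, zero-point energy shifts the first reaction's barrier by -3.8 kcal/mol and the second reaction's by -2.6 kcal/mol; 1.2 kcal/mol lies between the two steps, and the lower one is the first reaction's. And the step from enthalpy to free energy? Going from enthalpy to free energy (harmonic, 1 atm) moves the first reaction's barrier by +0.1 kcal/mol and the second's by -0.1 kcal/mol: about the same step in both. How does each zero-point step stand among many computed reactions of its own kind? -3.8 kcal/mol is the first reaction's zero-point step; the 2,900 computed reactions from one molecule with a hydrogen among the atoms whose bonds form or break have a median of -3.7 kcal/mol, with the first tenth at -5.5 kcal/mol and the last at -2.6 kcal/mol: it lies between the two tenths. For the lactam, among the 4,051 computed reactions from one molecule with no hydrogen among the atoms whose bonds form or break the zero-point step has a median of -1.8 kcal/mol and its first and last tenth at -3.3 kcal/mol and -0.8 kcal/mol: the second reaction's, -2.6 kcal/mol, lies between these two tenths. The last kind of energy also changes the standard state. A move of the standard state from 1 atm to 1 M changes neither free-energy barrier: one species goes in and one saddle point comes out in each reaction. Next comes the order of the two barriers. As for the order of the two, the first reaction's barrier is the higher in both: by 3.3 kcal/mol in electronic energy and by 2.1 kcal/mol in free energy (low modes after Grimme, 1 M), a gap narrower by 1.2 kcal/mol. As to the zero-point steps once again, the zero-point step is the lower where a hydrogen is among the atoms whose bonds form or break, as in 82 of 100 pairs of this kind.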